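The bonds to make and to break are named by the atom labels of this reaction: `O=[N+]([O-])[C@H:7]([CH2:5][CH:8]=[CH2:3])[CH:2]=[CH2:4]>>O=[N+]([O-])/[CH:7]=[CH:2]\[CH2:4][CH2:3][CH:8]=[CH2:5]`. As drawn, from left to right, this step is a Cope rearrangement. The bond to make is C3-C4, and the bond to break is C5-C7.

The reactant is an open chain of six carbons, running C4, C2, C7, C5, C8, C3, with a nitro group as its one branch. Its two double bonds, C2-C4 and C3-C8, stand at the two ends of the chain, and C4 and C3 are its terminal methylene carbons. The middle of the chain is the single bond C5-C7. C7 carries four different things: a hydrogen, the nitro group, C2 and C5. It is a stereocentre, and the drawing gives its configuration. The nitro nitrogen is drawn with a formal plus charge and one of its oxygens with a formal minus charge, so the molecule is neutral overall. The nitro group is the one substituent on the six reacting carbons; beyond their bonds to each other, the other five carry hydrogen alone.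

C3-C8 drops to a single bond, and C2-C4 drops to a single bond. C8-C5 rises to a double bond, and C7-C2 rises to a double bond. At the saddle point the reacting atoms form a ring of six atoms, in a boat shape.

The product is an open chain of six carbons again, now with the nitro group at one end. C7 keeps its hydrogen and its nitro group and is no stereocentre any more. The nitro group and C4 stand on the same side of the new double bond to C2. C5 is the new terminal methylene carbon.

On geometries from B3LYP-D3(BJ)/def2-SVP throughout: electronic energies in the gas phase, with barriers from the reactant at its lowest located minimum. 37.9 kcal/mol at B3LYP-D3(BJ)/def2-SVP, 37.5 kcal/mol at B3LYP-D3(BJ)/def2-TZVP: this step's barrier moves by -0.4 kcal/mol between the two. The 506 steps of its class computed alike show -0.3 kcal/mol in the median for that change, eight of ten between -1.0 kcal/mol and +0.7 kcal/mol: this step lies inside that span. Between B3LYP-D3(BJ)/def2-SVP and B3LYP-D3(BJ)/def2-TZVP the class's median move is small, -0.3 kcal/mol: on a next step of this class computed alike it is the allowance that counts: 1.0 kcal/mol around the barrier at B3LYP-D3(BJ)/def2-SVP with the median added, as in eight of ten or more of these steps. This step's own sum, 37.6 kcal/mol, misses its barrier at B3LYP-D3(BJ)/def2-TZVP by 0.1 kcal/mol: within the allowance. This step's barrier is better taken from ωB97M-V/def2-TZVP, which on the same geometries gives 46.9 kcal/mol.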